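Notes to self on a nitrile to isonitrile pair. Reading the drawings: `C#C[C@H:9](O)[C:7]#[N:4]>>C#C[C@H:9](O)[N+:4]#[C-:7]` for the hydroxy member and `C#C[C@H:9](C)[C:7]#[N:4]>>C#C[C@H:9](C)[N+:4]#[C-:7]` for the methyl member. In both reactants C9 carries a hydrogen, an ethynyl group, the cyano group through C7, and one further group. That further group is the one thing that varies: hydroxy in `C#C[C@H:9](O)[C:7]#[N:4]`, methyl in `C#C[C@H:9](C)[C:7]#[N:4]`. It sits directly on C9, and C9 belongs to both changing bonds. C9-C7 breaks and C9-N4 forms. In the product the cyano unit is turned round, with N4 on C9 and C7 terminal, formally negative next to a formally positive N4.

Questions to carry along. What does the swap on C9 do to the barrier? How long are the two bonds to C9 at each saddle point? How evenly do they change? Where does each step finish in energy?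

Convention before any energy: energies are given in electronic energy at ωB97X-D3/def2-TZVP in the gas phase, unless something else is named, and a barrier is counted from the reactant as the data set optimised it. The energies at ωB97X-D3/def2-TZVP are those of the data set of Grambow, Pattanaik and Green; the set checked for each saddle point that the motion of the imaginary mode fits the bonds that change and reports no path followed down from any of them; bond orders, charges and any energy named at B3LYP-D3(BJ)/def2-SVP are ours, on the data set's geometries.

For the barrier, the computed result is that going from the methyl member to the hydroxy member lowers the barrier in electronic energy at ωB97X-D3/def2-TZVP in the gas phase (above the reactant as the data set optimised it) by 6.3 kcal/mol, from 61.1 kcal/mol to 54.8 kcal/mol.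

Now the saddle points, one bond at a time. The varied group stands on C9, the atom that gives up C7. For the breaking bond, C9-C7 at the transition state of the methyl member, 1.83 Å, is shorter than that bond at the transition state of the hydroxy member, 1.88 Å. For the new bond to nitrogen, C9-N4 at the transition state of the hydroxy member, 1.94 Å, is longer than that bond at the transition state of the methyl member, 1.86 Å.

Lengths are one measure; bond orders are another, and for those bond orders are Wiberg bond orders in the IAO basis, at B3LYP-D3(BJ)/def2-SVP on the data set's geometries. On how far the two bonds have come, the mean share of their change in bond order that the two forming and breaking bonds have made at the transition state of the methyl member, 48%, and that at the transition state of the hydroxy member, 45%, are about the same. As for position, the transition state is central in both members. How evenly do the two bonds share the change? Here the synchronicity at the transition state of the hydroxy member, 0.76, is smaller than that at the transition state of the methyl member, 0.89.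

Next, the energy of the isonitrile side against the nitrile side: the reaction energy in electronic energy at ωB97X-D3/def2-TZVP in the gas phase (between the two sides as the data set optimised them) for the methyl member, 20.6 kcal/mol, is higher than that for the hydroxy member, 17.0 kcal/mol.

And the C9-N4 distance at the transition state, set beside the barrier?

In this pair the lower barrier in electronic energy at ωB97X-D3/def2-TZVP in the gas phase goes with the longer C9-N4 distance at the transition state.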